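`CC[C:8]1=[CH:2][CH2:7][C:5](=[O:6])[C@@H:4]1C`

One position changes in this series: C8, a carbon of a five-membered ring. The groups tried there are ethyl, acetyl(methyl)amino, isobutyl, methyl, isopropyl, propanoyl and ethoxycarbonyl. Every member also has a methyl group on C4, the ring carbon beside C8, and a ketone carbon, C5, bonded to C4. What happens to such a ring when it gives up C5 and O6, and how high is the climb for each group?

What do all seven share? Take the ethyl member, `CC[C:8]1=[CH:2][CH2:7][C:5](=[O:6])[C@@H:4]1C`, and read round the ring. C8 carries the varied group and is double-bonded to C2. C2 is joined to the methylene carbon C7, C7 to the carbonyl carbon C5, C5 to C4, and C4 back to C8. The whole step is `CC[C:8]1=[CH:2][CH2:7][C:5](=[O:6])[C@@H:4]1C>>CC/[C:8]([CH:2]=[CH2:7])=[CH:4]\C.[C-:5]#[O+:6]`. C7-C5 breaks and C4-C5 breaks, so the ring opens on both sides of C5. C5 and O6 leave as carbon monoxide, `[C-]#[O+]`. The four ring carbons left behind make up the diene `[CH2:7]=[CH:2]/[C:8](=[CH:4]/C)CC`. C7-C2 rises to a double bond, C8-C4 rises to a double bond, C5-O6 rises to a triple bond, and C2-C8 drops to a single bond. The same bonds change in all seven members, under the same labels.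

Where does the varied group stand relative to these changes? C8 loses no bond to C5, as the two are not bonded. C8 lies two bonds from C5 by way of C4, and three by way of C2 and C7. It is part of both C8-C4 and C2-C8, and in the diene it is an inner carbon of the chain C7, C2, C8, C4. The group on it therefore ends on the inside of that chain, beside the carbon that keeps the methyl group.

How do the seven sort as drawn? The atom that joins each group to C8 gives three sets. A saturated carbon stands on C8 in the ethyl member, in the isobutyl member `CC(C)C[C:8]1=[CH:2][CH2:7][C:5](=[O:6])[C@@H:4]1C`, in the methyl member `C[C:8]1=[CH:2][CH2:7][C:5](=[O:6])[C@H:4]1C` and in the isopropyl member `CC(C)[C:8]1=[CH:2][CH2:7][C:5](=[O:6])[C@@H:4]1C`. Among these, the isopropyl group branches at the attached carbon, and the isobutyl group branches one atom out from it. A carbonyl carbon stands on C8 in the propanoyl member `CCC(=O)[C:8]1=[CH:2][CH2:7][C:5](=[O:6])[C@@H:4]1C` and in the ethoxycarbonyl member `CCOC(=O)[C:8]1=[CH:2][CH2:7][C:5](=[O:6])[C@@H:4]1C`, so a carbon-oxygen double bond lies directly on the ring carbon. A nitrogen stands on C8 in the acetyl(methyl)amino member `CC(=O)N(C)C1=CCC(=O)[C@H]1C`, and that nitrogen also bears a methyl group and an acetyl group.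

How high is the climb in each set? Unless something else is named, an energy here is an electronic energy at ωB97M-V/def2-TZVP on geometries from B3LYP-D3(BJ)/def2-SVP in the gas phase, and a barrier is counted from the reactant at its lowest located minimum. Starting with a saturated carbon on C8 against a nitrogen, the calculation finds that the barrier in electronic energy above the reactant at its lowest located minimum at ωB97M-V/def2-TZVP//B3LYP-D3(BJ)/def2-SVP in the gas phase for the ethyl member, 56.2 kcal/mol, is higher than that for the acetyl(methyl)amino member, 54.5 kcal/mol. Two groups of three carbons come next: the barrier in electronic energy above the reactant at its lowest located minimum at ωB97M-V/def2-TZVP//B3LYP-D3(BJ)/def2-SVP in the gas phase for the isopropyl member, 56.6 kcal/mol, is higher than that for the propanoyl member, 55.1 kcal/mol. The isobutyl and methyl groups both attach through a saturated carbon, and the barrier in electronic energy above the reactant at its lowest located minimum at ωB97M-V/def2-TZVP//B3LYP-D3(BJ)/def2-SVP in the gas phase for the isobutyl member, 56.8 kcal/mol, and that for the methyl member, 55.9 kcal/mol, are about the same. With its carbonyl carbon on C8, the remaining member has a barrier for the ethoxycarbonyl member of 54.3 kcal/mol in electronic energy above the reactant at its lowest located minimum at ωB97M-V/def2-TZVP//B3LYP-D3(BJ)/def2-SVP in the gas phase. All seven lie within a range of 2.5 kcal/mol between the lowest and the highest value of the barrier in electronic energy above the reactant at its lowest located minimum at ωB97M-V/def2-TZVP//B3LYP-D3(BJ)/def2-SVP in the gas phase in the series.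

What does the whole change cost once the diene and carbon monoxide stand apart? In the calculation, in rising order of the reaction energy in electronic energy between the separate, relaxed molecules of the two sides at ωB97M-V/def2-TZVP//B3LYP-D3(BJ)/def2-SVP in the gas phase: the acetyl(methyl)amino member, 22.6 kcal/mol; the methyl member, 25.2 kcal/mol, and the isobutyl member, 25.7 kcal/mol, and the ethyl member, 25.8 kcal/mol, about the same; the ethoxycarbonyl member, 28.4 kcal/mol, and the propanoyl member, 28.9 kcal/mol, and the isopropyl member, 29.3 kcal/mol, about the same. Does the reaction energy go along with the barrier here? Among the seven members, in five of the nine pairs that differ in both, the lower barrier in electronic energy above the reactant at its lowest located minimum at ωB97M-V/def2-TZVP//B3LYP-D3(BJ)/def2-SVP in the gas phase goes with the higher reaction energy between the separate, relaxed molecules of the two sides, in the other four with the lower: the two do not go one way together; in two further pairs the barrier differs though the reaction energy does not. The saddle point comes next.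

C4-C5 is one of the two bonds that break, and it ties C5 to the ring carbon beside C8. How long is C4-C5 at that point, group by group? From the optimised structures, in rising order of the length of C4-C5 at the transition state: the propanoyl member, 2.05 Å, and the ethoxycarbonyl member, 2.06 Å, about the same; the isopropyl member, 2.10 Å, and the acetyl(methyl)amino member, 2.11 Å, and the ethyl member, 2.11 Å, and the methyl member, 2.11 Å, and the isobutyl member, 2.12 Å, about the same. Does this distance go along with the barrier? Among the seven members, in every pair that differs in both, the lower barrier in electronic energy above the reactant at its lowest located minimum at ωB97M-V/def2-TZVP//B3LYP-D3(BJ)/def2-SVP in the gas phase goes with the shorter C4-C5 distance at the transition state; in four further pairs the barrier differs though that distance does not.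

Bond orders come next, and bond orders are Wiberg bond orders in the IAO basis, at B3LYP-D3(BJ)/def2-SVP. Where does the saddle point lie between the two sides of the reaction? The transition state is central in all seven members. How evenly do the two breaking bonds change? In rising order of the synchronicity at the transition state: the propanoyl member, 0.91, and the ethoxycarbonyl member, 0.92, about the same; the acetyl(methyl)amino member, 0.99, and the isopropyl member, 0.99, and the ethyl member, 1.00, and the isobutyl member, 1.00, and the methyl member, 1.00, about the same.

How far has each breaking bond come? Take the two members with a carbonyl carbon on C8. C7-C5 has covered 65% of the way to its product bond order at the transition state of the propanoyl member, and C4-C5 has covered 54% of the way to its product bond order. C7-C5 has covered 64% of the way to its product bond order at the transition state of the ethoxycarbonyl member, and C4-C5 has covered 54% of the way to its product bond order.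

For the member with a nitrogen on C8, C7-C5 has covered 58% of the way to its product bond order at the transition state of the acetyl(methyl)amino member, and at the transition state of the acetyl(methyl)amino member, C7-C5 and C4-C5 are about equally far along.

The four groups with a saturated carbon on C8 remain. C7-C5 has covered 59% of the way to its product bond order at the transition state of the methyl member, and C7-C5 and C4-C5 are about equally far along at the transition state of the methyl member. C7-C5 has covered 58% of the way to its product bond order at the transition state of the ethyl member, and C7-C5 has covered 58% of the way to its product bond order at the transition state of the isopropyl member. C7-C5 has covered 58% of the way to its product bond order at the transition state of the isobutyl member, and at the transition state of the isobutyl member, C4-C5 and C7-C5 are about equally far along.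

Does the share of its change in bond order that C7-C5 has made go along with the barrier? Among the seven members, in every pair that differs in both, the lower barrier in electronic energy above the reactant at its lowest located minimum at ωB97M-V/def2-TZVP//B3LYP-D3(BJ)/def2-SVP in the gas phase goes with the larger share of its change in bond order that C7-C5 has made at the transition state; in five further pairs the barrier differs though that share does not.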